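`C[C:5](C)=[S+:2][O-:9].CC[C:7]#[C:8]C(=O)OC`

Two methyl groups sit on C5, an ethyl group on C7 and a methyl ester on C8 in `C[C:5](C)=[S+:2][O-:9].CC[C:7]#[C:8]C(=O)OC>>CC[C:7]1=[C:8](C(=O)OC)[C:5](C)(C)[S:2][O:9]1`. The step drawn here, read from left to right, is a 1,3-dipolar cycloaddition of a sulfine (a thiocarbonyl oxide) to an alkyne. In the sulfine `C[C:5](C)=[S+:2][O-:9]`, C5 is joined by a double bond to S2, which bears a formal positive charge, and S2 is joined by a single bond to O9, which bears a formal negative charge. The ends of this chain of three atoms are C5 and O9. In the alkyne `CC[C:7]#[C:8]C(=O)OC`, C7 and C8 are joined by a triple bond, and neither carbon bears a hydrogen. Two bonds form: C5-C8 joins the carbon of the sulfine to the alkyne carbon that bears the ester, and O9-C7 joins the oxygen of the sulfine to the alkyne carbon that bears the ethyl group. C5-S2 drops to a single bond, and C8-C7 drops to a double bond. The product `CC[C:7]1=[C:8](C(=O)OC)[C:5](C)(C)[S:2][O:9]1` carries no formal charge and has a ring of five atoms: C7, C8, C5, S2 and O9. Barriers are told in electronic energy, at B3LYP-D3(BJ)/def2-SVP; the zero of every barrier is the separated molecules; nothing was optimised in a solvent model: the gas-phase geometries are kept, and the energy in such a model is computed on them as they are. This step has a barrier of 6.9 kcal/mol in the gas phase and one of 11.6 kcal/mol in a conductor-like polarizable continuum model of acetonitrile: the change of medium shifts the barrier by +4.7 kcal/mol. Across the 695 steps counted in this class, eight of ten shifts lie from +1.5 kcal/mol to +4.2 kcal/mol, around a median of +3.1 kcal/mol; this step is one of the counted; it lies above that span. When a further step of the class is taken up, to get the barrier in the conductor-like model of acetonitrile, add 3.1 kcal/mol to the one in the gas phase; the margin that goes with the estimate is 1.6 kcal/mol, the farthest that the span runs from its median; the margin speaks of the shift alone and leaves open whether the continuum model is right; with 1.6 kcal/mol of margin on 3.1 kcal/mol, eight cases of ten share the sign of the shift, while its size runs from +1.5 kcal/mol to +4.2 kcal/mol. Carried out on this step, the rule gives 6.9 kcal/mol plus 3.1 kcal/mol, that is 10.0 kcal/mol, and the calculation in the conductor-like model of acetonitrile has 11.6 kcal/mol, and that leaves 1.6 kcal/mol, inside the margin; without the 3.1 kcal/mol of the rule the gap is 4.7 kcal/mol; the margin goes by the span's longer side, so a step past the end that lies nearer the median may still be inside it. The def2-SVP basis is too small for the bonds of oxidised sulfur. With the geometries unchanged, a better level, ωB97M-V/def2-TZVP, gives this step a gas-phase barrier of 17.2 kcal/mol.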